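`O=c1o[cH:3][c:9](C(F)(F)F)[cH:6][cH:2]1.c1csc([C:7]#[CH:1])c1>>O=C1O[C@@H:3]2[C:9](C(F)(F)F)=[CH:6][C@H:2]1[CH:1]=[C:7]2c1cccs1`

`O=c1o[cH:3][c:9](Cl)[cH:6][cH:2]1.c1csc([C:7]#[CH:1])c1>>O=C1O[C@H:3]2[C:9](Cl)=[CH:6][C@@H:2]1[CH:1]=[C:7]2c1cccs1`

The two reactions shown share their class: either one, taken from left to right as drawn, is a Diels-Alder reaction of a 2-pyrone with an alkyne.

Same in both: the alkyne, with a thiophene ring on C7 and a hydrogen on C1, and the labelled atoms of the pyrone ring, where C3 carries the ring oxygen, C2 carries the carbonyl carbon, and C9 and C6 link C3 to C2. Left-hand side of each reaction: the pyrone and the alkyne, two separate molecules. Right-hand side of each: one bicyclic molecule, a six-membered carbon ring spanned by a bridge of the ring oxygen and the carbonyl carbon.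

Bonds, for both reactions at once: the right-hand side has two that the left-hand side lacks, as C2-C1 forms and C3-C7 forms. No bond between two atoms is gone. With the pyrone drawn in alternating double bonds, C9-C3 drops to a single bond, C2-C6 drops to a single bond, and C6-C9 rises to a double bond. C1-C7 is a triple bond on the left and a double bond on the right.

The one change: the trifluoromethyl member has a trifluoromethyl group on C9, and the chloro member has a chlorine atom there. On the left-hand side, C9 is a pyrone ring carbon bonded to C3 and C6, so the group sits on an atom whose own ring bonds change order. On the right-hand side it sits on C9 in the double bond C6-C9, next to C3, which holds the new bond C3-C7. The new bond C2-C1 is further off, with C6 between C9 and C2.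

A reaction energy is, for both members, the difference between the separate, relaxed molecules of the two sides, left-hand side subtracted from right-hand side; lower means more negative or less positive, and a lower member is named only where the two differ by more than 1.0 kcal/mol; neither kind of energy has structures of its own: structures and harmonic frequencies are those of B3LYP-D3(BJ)/def2-SVP; the four reaction energies are computed at B3LYP-D3(BJ)/def2-SVP for the gas phase; the conditions behind a free energy are an ideal gas at 1 atm for each molecule, and 298.15 K; both reactions join two molecules into one; the entropy lost with the free motion of two molecules enters only the free energy, with a plus sign.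

The trifluoromethyl member's reaction energy in electronic energy amounts to -39.5 kcal/mol, the chloro member's to -40.6 kcal/mol; the difference comes to 1.1 kcal/mol, and the lower value belongs to the chloro member.

The trifluoromethyl member has a reaction energy of -21.7 kcal/mol in free energy, the chloro member one of -22.7 kcal/mol, 1.0 kcal/mol from each other: no lower member is named.

The difference, the chloro member's reaction energy less the trifluoromethyl member's, is itself a reaction energy: that of a formal exchange, the chloro member's reaction run forwards and the trifluoromethyl member's run backwards.

The step from electronic energy to free energy changes the reaction energy of the trifluoromethyl member by +17.8 kcal/mol and that of the chloro member by +17.9 kcal/mol; that takes the difference from -1.1 kcal/mol to -1.0 kcal/mol: a change of 0.1 kcal/mol.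

Within the class (533 counted pairs from 315 reactions), one reaction energy shifts by 17.9 kcal/mol and a pair's difference by 0.6 kcal/mol (median sizes); in eight pairs out of ten the difference changes by 1.9 kcal/mol at most; 414 pairs can be ranked in electronic energy, and in free energy the ranking is unchanged in 359, reversed in 2 and lost, as too close, in 53; that count includes this pair.

For one more pair from the class, the difference in electronic energy serves as the estimate in free energy, to within 1.9 kcal/mol eight times out of ten; of the 414 ranked pairs the ranking survives in 359; the 0.6 kcal/mol of a difference compares with 17.9 kcal/mol for a reaction energy on its own: at least double; whether the harmonic treatment is right in itself, these counts do not say.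

Held against that rule, this pair's difference changes by 0.1 kcal/mol, within the rule's 1.9 kcal/mol; in electronic energy the lower reaction energy belongs to the chloro member; in free energy the call is too close.

How often such an estimate holds was counted on some computed cases of the class; for further cases it may hold less often.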